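The bonds to make and break stand in `N[C:9](O)=[O:3].C[O:1][CH:8](C)C>>C[O:1][C:9](N)(O)[O:3][CH:8](C)C`: O1-C9 forms, C8-O3 forms, C8-O1 breaks and C9-O3 drops to a single bond. The bonds that change in this step: two carbon-oxygen bonds form, a carbon-oxygen bond breaks and a carbon-oxygen double bond becomes a single bond; the members of its class, steps that start from two molecules, drawn from a public data set and recomputed here, share this pattern. Membership goes by the changing bonds and by which of them share an atom, not by what else the molecules bear; the largest member has 10 non-hydrogen atoms.

What are the two molecules? The first, `N[C:9](=[O:3])O`, is carbamic acid. Its C9 carries an amino group, a hydroxyl group and the double bond to O3. The second, `C[O:1][CH:8](C)C`, is an ether. Its O1 joins a methyl group to C8, and C8 carries one hydrogen and two methyl groups. C8 and those two methyl groups make up an isopropyl group.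

Where do the two parts of the ether go? The methoxy group, O1 with its methyl group, goes to C9, and the isopropyl group goes to O3.

How do the reacting atoms stand at the saddle point? There O1, C9, O3 and C8 form a ring of four atoms.

What is new in the product, `C[O:1][C:9](N)(O)[O:3][CH:8](C)C`? Its C9 has four single bonds: to the amino nitrogen, to the hydroxyl oxygen, to O1 and to O3. O1 now bears the methyl group and C9, and O3 bears C9 and C8.

Barriers from the separated molecules, in electronic energy, in the gas phase, on geometries optimised at B3LYP-D3(BJ)/def2-SVP.

Between M06-2X/def2-TZVP and ωB97M-V/def2-TZVP this step's barrier moves by -3.0 kcal/mol: from 81.2 kcal/mol to 78.2 kcal/mol. For that change the class's median is -2.1 kcal/mol over 102 steps computed alike; eight of ten lie between -3.4 kcal/mol and -1.1 kcal/mol; this step lies inside that span. The barrier at ωB97M-V/def2-TZVP of a next step computed alike is estimated by its barrier at M06-2X/def2-TZVP with the class's median added, give or take 1.3 kcal/mol: the sum lay that near in eight of ten or more of the steps counted. If nothing is added, this step's barrier at M06-2X/def2-TZVP is 3.0 kcal/mol off the one at ωB97M-V/def2-TZVP; adding the median gives 79.1 kcal/mol and leaves 0.9 kcal/mol: within the allowance. This step belongs to the 102 steps counted.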